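`Clc1cc[n:7]cc1.Clc1ccc([C:6](=[O:3])[O:8][OH:2])cc1`

What is bonded to what before anything moves? N7 is the ring nitrogen of `Clc1ccncc1`, and a chlorine stands on the ring carbon para to it. In `[O:3]=[C:6]([O:8][OH:2])c1ccc(Cl)cc1` the carbonyl carbon C6 carries O3 and O8, O8 is bonded to O2, and O2 carries H2. The aryl ring on C6 carries a chlorine para to that link. The step as drawn is `Clc1cc[n:7]cc1.Clc1ccc([C:6](=[O:3])[O:8][OH:2])cc1>>Clc1cc[n+:7]([O-:2])cc1.Clc1ccc([C:6]([OH:3])=[O:8])cc1`. Which bonds must change? N7-O2 and H2-O3 form, while O2-H2 and O2-O8 break. O8-C6 rises to a double bond, and C6-O3 drops to a single bond.

The step drawn here, read from left to right, is an oxidation of a pyridine at nitrogen to its N-oxide by a peracid.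

What would one predict from these structures alone? The forecaster pictured N7 attacking O2 along the axis of the O2-O8 bond while H2 swings to O3 in one motion. It reasoned that this proton relay would spare the step a separation of charge. The chlorine on the peracid ring should lower the barrier by making O2 more electrophilic, and the chlorine on the pyridine ring should raise it by weakening N7 as a nucleophile. The forecaster judged that the two effects would roughly offset. It also reasoned that trading the weak oxygen-oxygen bond for a nitrogen-oxygen bond and a stronger carbonyl would carry the step well downhill.

How high is the pass, and on what scale is that asked? The setting, unless another is named: electronic energy, ωB97M-V/def2-TZVP//B3LYP-D3(BJ)/def2-SVP, the gas phase, with a barrier measured from the separated molecules. The calculation finds a barrier that comes to 21.5 kcal/mol in electronic energy above the separated molecules at ωB97M-V/def2-TZVP//B3LYP-D3(BJ)/def2-SVP in the gas phase. The blind forecast of 15.0 kcal/mol for the barrier in electronic energy above the separated molecules at ωB97M-V/def2-TZVP//B3LYP-D3(BJ)/def2-SVP in the gas phase was 6.5 kcal/mol too low.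

Does the answer depend on what is counted? Zero-point energy is the obvious thing to check, and with it the saddle point shows a barrier that comes to 21.2 kcal/mol in electronic energy with zero-point energy above the separated molecules at ωB97M-V/def2-TZVP//B3LYP-D3(BJ)/def2-SVP in the gas phase. Thermal terms come next, and the saddle point has a barrier that comes to 21.4 kcal/mol in enthalpy above the separated molecules at ωB97M-V/def2-TZVP//B3LYP-D3(BJ)/def2-SVP in the gas phase. The harmonic treatment of the vibrations leaves a barrier that comes to 31.4 kcal/mol in free energy (harmonic, 1 atm) above the separated molecules at ωB97M-V/def2-TZVP//B3LYP-D3(BJ)/def2-SVP in the gas phase. What do the low modes do to that figure? Treated after Grimme, they give a barrier that comes to 33.8 kcal/mol in free energy (low modes after Grimme, 1 atm) above the separated molecules at ωB97M-V/def2-TZVP//B3LYP-D3(BJ)/def2-SVP in the gas phase.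

One choice remains open. A standard state names the reference concentration at which each molecule is counted in a free energy, and for dissolved molecules that reference is a fixed molarity. At that reference the harmonic treatment gives a barrier that comes to 29.5 kcal/mol in free energy (harmonic, 1 M) above the separated molecules at ωB97M-V/def2-TZVP//B3LYP-D3(BJ)/def2-SVP in the gas phase. The Grimme treatment at that reference gives a barrier that comes to 31.9 kcal/mol in free energy (low modes after Grimme, 1 M) above the separated molecules at ωB97M-V/def2-TZVP//B3LYP-D3(BJ)/def2-SVP in the gas phase.

Where does the step lead? The path shows a reaction energy that comes to -29.3 kcal/mol in electronic energy between the minima at the two ends of the path at B3LYP-D3(BJ)/def2-SVP in the gas phase. It also shows a reaction energy that comes to -27.1 kcal/mol in electronic energy between the minima at the two ends of the path at ωB97M-V/def2-TZVP//B3LYP-D3(BJ)/def2-SVP in the gas phase. The step has a reaction energy that comes to -21.0 kcal/mol in electronic energy between the separate, relaxed molecules of the two sides at ωB97M-V/def2-TZVP//B3LYP-D3(BJ)/def2-SVP in the gas phase. The blind forecast of -42.0 kcal/mol for the reaction energy in electronic energy between the separate, relaxed molecules of the two sides at ωB97M-V/def2-TZVP//B3LYP-D3(BJ)/def2-SVP in the gas phase was 21.0 kcal/mol too low.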